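The question is how high the barrier of the step below stands, and what that figure means once the kind of energy and the starting point of the count are named. In the reactant `CC(C)[C:4](=[CH2:5])[CH2:6][O:9][C:3]#[N:8]`, an isopropyl group sits on C4, C4 is doubly bonded to the methylene end C5, and the methylene group C6 carries O9 of the cyanate group, whose C3 is triply bonded to N8. In the product `CC(C)[C:4]([CH2:5][N:8]=[C:3]=[O:9])=[CH2:6]`, C4 is doubly bonded to C6, and C5 carries N8 of the isocyanate group. As drawn, from left to right, this step is a [3,3]-sigmatropic rearrangement of an allylic cyanate or thiocyanate to an isocyanate or isothiocyanate. Reading one side against the other, N8-C5 forms and O9-C6 breaks. C6-C4 rises to a double bond and C4-C5 drops to a single bond. C3-O9 rises to a double bond and N8-C3 drops to a double bond. The reacting atoms form a ring of six atoms at the transition state.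

From the structures, bond making and bond breaking should happen together, with no strong charges and no radicals. The forecaster reasoned that the carbon-oxygen bond being broken would be weak and polarized, and that the barrier should lie below that of an all-carbon rearrangement of the same topology. The forecaster judged that the isopropyl group would affect neither the barrier nor the reaction energy. The forecaster expected a step running strongly downhill because the two double bonds of the isocyanate group should be stronger than the carbon-oxygen single bond plus the carbon-nitrogen triple bond of the cyanate. The alkene would simply be relocated.

Unless something else is named, an energy here is an electronic energy at ωB97M-V/def2-TZVP on geometries from B3LYP-D3(BJ)/def2-SVP in the gas phase and a barrier is counted from the reactant at its lowest located minimum. The calculation places the saddle point at a barrier of 19.4 kcal/mol at ωB97M-V/def2-TZVP//B3LYP-D3(BJ)/def2-SVP in the gas phase, in electronic energy, above the reactant at its lowest located minimum. The blind forecast of 21.0 kcal/mol for the barrier in electronic energy above the reactant at its lowest located minimum at ωB97M-V/def2-TZVP//B3LYP-D3(BJ)/def2-SVP in the gas phase proved 1.6 kcal/mol too high, which counts as a hit.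

Each further term names a new number for the same saddle point. The first on the ladder is a barrier of 18.1 kcal/mol at ωB97M-V/def2-TZVP//B3LYP-D3(BJ)/def2-SVP in the gas phase, in electronic energy with zero-point energy, above the reactant at its lowest located minimum. Next stands a barrier of 17.7 kcal/mol at ωB97M-V/def2-TZVP//B3LYP-D3(BJ)/def2-SVP in the gas phase, in enthalpy, above the reactant at its lowest located minimum. The ladder continues with a barrier of 19.4 kcal/mol at ωB97M-V/def2-TZVP//B3LYP-D3(BJ)/def2-SVP in the gas phase, in free energy (harmonic, 1 atm), above the reactant at its lowest located minimum. A different handling of the soft vibrations brings a barrier of 18.7 kcal/mol at ωB97M-V/def2-TZVP//B3LYP-D3(BJ)/def2-SVP in the gas phase, in free energy (low modes after Grimme, 1 atm), above the reactant at its lowest located minimum. The standard state of a free energy says at which pressure or concentration each species counts, a gas at fixed pressure and a dissolved species at fixed concentration. On the molar scale the ladder has a barrier of 19.4 kcal/mol at ωB97M-V/def2-TZVP//B3LYP-D3(BJ)/def2-SVP in the gas phase, in free energy (harmonic, 1 M), above the reactant at its lowest located minimum. Its last rung is a barrier of 18.7 kcal/mol at ωB97M-V/def2-TZVP//B3LYP-D3(BJ)/def2-SVP in the gas phase, in free energy (low modes after Grimme, 1 M), above the reactant at its lowest located minimum.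

The count also has a second possible zero, at the end of the path itself. There the calculation has a barrier of 19.4 kcal/mol at ωB97M-V/def2-TZVP//B3LYP-D3(BJ)/def2-SVP in the gas phase, in electronic energy, above the minimum at the reactant end of the path.

The step leads on to the isocyanate. This step has a -25.9 kcal/mol reaction energy at ωB97M-V/def2-TZVP//B3LYP-D3(BJ)/def2-SVP in the gas phase, in electronic energy, between the minima at the two ends of the path. It shows a -29.6 kcal/mol reaction energy at B3LYP-D3(BJ)/def2-SVP in the gas phase, in electronic energy, between the minima at the two ends of the path. It also has a -26.4 kcal/mol reaction energy at ωB97M-V/def2-TZVP//B3LYP-D3(BJ)/def2-SVP in the gas phase, in electronic energy, between the reactant and the product, each at its lowest located minimum. The blind forecast of -22.0 kcal/mol for the reaction energy in electronic energy between the reactant and the product, each at its lowest located minimum at ωB97M-V/def2-TZVP//B3LYP-D3(BJ)/def2-SVP in the gas phase proved 4.4 kcal/mol too high.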